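What is the barrier of the step `CC(=O)OCC[C:6]#[CH:9].C1CO[BH:8]O1>>CC(=O)OCC/[CH:6]=[CH:9]/[B:8]1OCCO1`, and in which kind of energy and from which starting point is it counted?

C9-B8 and C6-H8 are the two bonds that form, and B8-H8 is the one that breaks. C9-C6 is drawn triple on the left and double on the right. Boron ends on the terminal carbon C9 and hydrogen on C6, while the ester group is drawn alike on both sides. As drawn, from left to right, this step is a hydroboration of an alkyne by a free monomeric borane, boron and hydrogen adding to one side over four centres.

How high does the saddle point of this step stand? Which kind of energy is meant, and from which starting point does the count begin?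

Here the level is ωB97M-V/def2-TZVP//B3LYP-D3(BJ)/def2-SVP in the gas phase, energies are told in electronic energy and a barrier is measured from the separated molecules, save where something else is named. For this step the calculation gives a 32.9 kcal/mol barrier above the separated molecules, in electronic energy at ωB97M-V/def2-TZVP//B3LYP-D3(BJ)/def2-SVP in the gas phase.

Now the kinds of energy, one after the other, with the same saddle point and the same zero. Zero-point energy enters next, and the step shows a 33.0 kcal/mol barrier above the separated molecules, in electronic energy with zero-point energy at ωB97M-V/def2-TZVP//B3LYP-D3(BJ)/def2-SVP in the gas phase. With enthalpy as the measure, the step has a 32.3 kcal/mol barrier above the separated molecules, in enthalpy at ωB97M-V/def2-TZVP//B3LYP-D3(BJ)/def2-SVP in the gas phase.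

The next measure is the one that enters a rate constant: the difference between the saddle point and the starting state at a given temperature and standard state.

In its harmonic form, the step shows a 45.8 kcal/mol barrier above the separated molecules, in free energy (harmonic, 1 atm) at ωB97M-V/def2-TZVP//B3LYP-D3(BJ)/def2-SVP in the gas phase. The treatment of the low modes comes next, and here the step has a 46.3 kcal/mol barrier above the separated molecules, in free energy (low modes after Grimme, 1 atm) at ωB97M-V/def2-TZVP//B3LYP-D3(BJ)/def2-SVP in the gas phase. With the standard state changed, the harmonic form stands at a 43.9 kcal/mol barrier above the separated molecules, in free energy (harmonic, 1 M) at ωB97M-V/def2-TZVP//B3LYP-D3(BJ)/def2-SVP in the gas phase. The low-mode form then comes out as a 44.4 kcal/mol barrier above the separated molecules, in free energy (low modes after Grimme, 1 M) at ωB97M-V/def2-TZVP//B3LYP-D3(BJ)/def2-SVP in the gas phase.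

The count can also begin elsewhere. The two partners form a complex at the reactant end of the path, and this minimum is a starting point of its own. Taken from there, the saddle point has a 38.7 kcal/mol barrier above the complex of the two partners, in electronic energy at ωB97M-V/def2-TZVP//B3LYP-D3(BJ)/def2-SVP in the gas phase. The same complex, in the low-mode free energy, gives a 38.9 kcal/mol barrier above the complex of the two partners, in free energy (low modes after Grimme, 1 atm) at ωB97M-V/def2-TZVP//B3LYP-D3(BJ)/def2-SVP in the gas phase.

How far apart do the two zeros lie? Counted from the complex of the two partners the barrier in electronic energy at B3LYP-D3(BJ)/def2-SVP in the gas phase is 9.3 kcal/mol higher than counted from the separated molecules. Keep basis-set superposition in mind: with a double-zeta basis, partners that sit close use each other's basis functions, so the complex and the saddle point both come out a few kcal/mol too low relative to the separated molecules.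

The path leads to `CC(=O)OCC/C=C/B1OCCO1`. The calculation finds a reaction energy of -43.3 kcal/mol between the minima at the two ends of the path, in electronic energy at B3LYP-D3(BJ)/def2-SVP in the gas phase. The step has a reaction energy of -42.6 kcal/mol between the minima at the two ends of the path, in electronic energy at ωB97M-V/def2-TZVP//B3LYP-D3(BJ)/def2-SVP in the gas phase.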